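The problem as set concerns `C[C:9](=O)[OH:2].C=[N:3][N:6]=C>>C[CH:9]=O.C=[N:3][N+:6](=C)[O-:2]`, in which the acid `CC(=O)O` and the azine `C=NN=C` give `CC=O` and `C=N[N+](=C)[O-]`. How high is the barrier, and what is the reaction energy? The convention for the answer is as follows. Bond orders (Wiberg, IAO basis) and IAO charges are ours, at B3LYP-D3(BJ)/def2-SVP on the geometries of the RGD1 data set. The saddle point and the energies are that set's own: electronic energies at B3LYP-D3/TZVP in the gas phase, each side as the set optimised it, each molecule on its own. The set assigned the saddle point to this reaction with a trained classifier, and it reports no path followed from it at a DFT level.

The drawn structures fix the bookkeeping. In the reactants O2 is the hydroxyl oxygen of the acid, bonded to C9 and to H2, and N6 is one of the two nitrogen atoms of the azine. In the products O2 sits on N6 as an oxide, N6 bears a formal positive charge, and the former H2 is bonded to C9. Two bonds form, O2-N6 and C9-H2, and two bonds break, O2-H2 and C9-O2.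

From the structures the forecaster pictured a single event in a small cyclic arrangement. The forecaster reasoned that taking O2 off the acyl carbon would cost the carboxyl group its stabilisation, and that H2 would have to arrive at C9 against the natural polarity of the carbon-oxygen bond. It thought the lone pair on N6 a weak nucleophile and expected the oxide product to be much less stable than the reactants. The barrier should therefore be very large. At the saddle point the forecaster expected the carbon-oxygen bond to be far along in breaking, and it expected the oxygen-nitrogen bond to be only partly made.

For the climb the calculation gives a barrier of 91.8 kcal/mol above the separate reactants. On this energy: the blind forecast of 68.0 kcal/mol for the barrier was 23.8 kcal/mol too low. Between the two sides the calculation gives a reaction energy that comes to 46.7 kcal/mol. For the back reaction it gives a 45.1 kcal/mol reverse barrier above the separate products.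

The geometry of the saddle point comes next, and the calculation places O2-N6 at 1.80 Å and C9-H2 at 1.18 Å and O2-H2 at 1.63 Å and C9-O2 at 1.45 Å at the transition state. On the bond to nitrogen: the forecast of 1.75 Å for O2-N6 was 0.05 Å too short, which counts as a hit. On the bond to the acyl carbon: the forecast of 1.85 Å for C9-O2 was 0.40 Å too long. The shares of change in bond order address how far each bond has come: C9-O2 stands at 20% of its change in bond order, and O2-N6 stands at 36% of its change in bond order. For the two bonds to H2, O2-H2 stands at 82% of its change in bond order, and C9-H2 stands at 73% of its change in bond order.

The answer: a barrier of 91.8 kcal/mol above the separate reactants at B3LYP-D3/TZVP; a reaction energy of 46.7 kcal/mol at B3LYP-D3/TZVP.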